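Let us start with what the forecaster could see and what it could not. It had the two drawn molecules, the product, the list of bonds that change, and the question. It had no number from any calculation. We put the same drawings on the board: `Br[C:9]#[N+:5][O-:2].COC(=O)[C:3](Cl)=[CH2:7]>>COC(=O)[C@@:3]1(Cl)[O:2][N:5]=[C:9](Br)[CH2:7]1`. To name the players, partner A is `[O-:2][N+:5]#[C:9]Br`, which bears O2, N5 and C9, and partner B is `[CH2:7]=[C:3](Cl)C(=O)OC`, which bears C3 and C7.

What do the drawings tell us by themselves? Partner A is a chain of three reacting atoms, O2, N5 and C9, with a formal negative charge on O2, a formal positive charge on N5 and a bromine on C9. Partner B is an alkene. Its C3 bears the chlorine and the ester group, and its C7 is a plain methylene end. In the product C9-C7 is a new bond, and O2-C3 is a new bond too. So a five-membered ring closes, and it holds O2, N5, C9, C7 and C3.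

Now the reasoning from structures alone. The forecaster reasoned that the unsubstituted methylene end would pair readily with the dipole carbon. It thought that the oxygen end would have to reach for the doubly substituted carbon, and that oxygen would be the less polarisable end of the dipole. The carbon-carbon distance at the saddle point should therefore be the shorter of the two forming distances. On the energy, the forecaster pictured a small and very reactive dipole meeting an electron-poor alkene, with a small frontier gap expected in both directions. The forecaster concluded that the climb would come at a moderate cost. It reasoned that the ring closure would release energy and that the new bonds would still be long at the saddle, and so it expected an early transition state.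

We turn to the optimised saddle point, where the reacting atoms form a ring of five atoms, with the ester carbonyl group s-cis to the reacting C3-C7 double bond. We take the carbon-carbon contact as our opening question, and the structure has a C9-C7 distance of 2.19 Å at the transition state. The forecast of 2.15 Å for C9-C7 was 0.04 Å too short, which counts as a hit. For scale, the same pair of atoms ends at a C9-C7 distance of 1.50 Å at the product end of the path.

Next we look across the ring at the oxygen contact, and there we find an O2-C3 distance of 2.53 Å at the transition state. On this second distance: the forecast of 2.50 Å for O2-C3 was 0.03 Å too short, which counts as a hit. The finished ring has an O2-C3 distance of 1.41 Å at the product end of the path.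

How far has the bonding itself come? Here we need a convention: charges are IAO charges and bond orders are Wiberg bond orders in the IAO basis, at B3LYP-D3(BJ)/def2-SVP. In those terms C9-C7 has covered 29% of the way to its product bond order at the transition state, and O2-C3 has covered 14% of the way to its product bond order. We can add that on average the two forming bonds stand at 22% of their change in bond order. As for where the saddle point lies on the path, the blind forecast that the transition state would be early holds: this is an early transition state. The calculation also tells us that the path has a single stage.

What remains is the height of the climb. We fix the bookkeeping once: what follows is electronic energy at ωB97M-V/def2-TZVP on geometries from B3LYP-D3(BJ)/def2-SVP in the gas phase wherever nothing else is named, with each barrier counted from the separated molecules. Before the height itself we ask what the ring closure yields overall, and the calculation returns a reaction energy of -57.2 kcal/mol in electronic energy between the separate, relaxed molecules of the two sides at ωB97M-V/def2-TZVP//B3LYP-D3(BJ)/def2-SVP in the gas phase. We can also ask where the cost of reaching the saddle point arises, and here the 12.5 kcal/mol of electronic energy to distort partner A, the 3.0 kcal/mol of electronic energy to distort partner B and the electronic interaction energy of -12.3 kcal/mol between them add up to the barrier of 3.2 kcal/mol in electronic energy above the separated molecules at B3LYP-D3(BJ)/def2-SVP in the gas phase. Now the height that we set out to find: the saddle point stands at a barrier of 8.5 kcal/mol in electronic energy above the separated molecules at ωB97M-V/def2-TZVP//B3LYP-D3(BJ)/def2-SVP in the gas phase. The blind forecast of 11.0 kcal/mol for the barrier in electronic energy above the separated molecules at ωB97M-V/def2-TZVP//B3LYP-D3(BJ)/def2-SVP in the gas phase was 2.5 kcal/mol too high.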